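`C(CN1C([CH2:4][N:5]([C:3]([CH2:6][NH2:2])=[O:1])[C:7]1(C)C)=O)C[C@H](C)Nc1cc(cc2cccnc21)OC`

Beside the bond you asked about, C3-N5, the carbon end carries the carbonyl oxygen O1 and an aminomethyl arm, which is the methylene C6 with its terminal amine N2. The nitrogen end carries the ring methylene C4 and the ring carbon C7, which bears two methyl groups. Both belong to a five-membered ring that also holds a lactam carbonyl and a second nitrogen, and from that nitrogen a chain runs out to a quinoline with a methoxy group.

`C(CN1C([CH2:4][N:5]([C:3]([CH2:6][NH2:2])=[O:1])[C:7]1(C)C)=O)C[C@H](C)Nc1cc(cc2cccnc21)OC`

What happens here is a turn around the carbon-nitrogen bond of a tertiary amide. The drawing leaves several things open. Which ring carbon faces O1 at each end? Does N5 keep its shape along the way? Does the arm on C3 stay put? What does the turn cost?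

The geometries and energies stem from a neural network potential named OrbMol v2. Take the ring carbons first. C7 and C4 trade places: C7 is on the side of O1 in the starting form, C4 in the final form. At the top of the barrier C7 and C4 straddle the carbonyl plane and lean toward O1. In angles, the turn reads like this. The torsion O1-C3-N5-C4 is about -175° in the starting form, 64° at the top of the barrier and about 0° in the final form. The torsion O1-C3-N5-C7 passes from about 0° in the starting form to -53° at the top of the barrier and to about -175° in the final form.

Next, look at N5 and its bond to C3. In the starting form C3-N5 is 1.36 Å, at the top of the barrier 1.45 Å, in the final form 1.36 Å. The sum of the three bond angles at N5 moves from 360° through about 330° at the top of the barrier to 360°. Just one of the two paths over the top was computed.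

On to the arm: the group joined through C3-C6 turns as well. The torsion angle N5-C3-C6-N2 runs from about 175° in the starting form to 177° at the top of the barrier and to about -110° in the final form. C3-C6 is 1.53 Å in the starting form, 1.51 Å at the top of the barrier and 1.52 Å in the final form. OrbMol v2 mimics ωB97M-V with def2-TZVPD. That leaves the cost of the turn.

Values are gas-phase electronic energy, measured from the starting minimum, where nothing else is named. The turn climbs over a barrier of 16.6 kcal/mol in electronic energy. The barrier comes from one initial conformer. The free-energy picture gives a barrier of 17.2 kcal/mol in free energy (298 K, one atmosphere, low modes treated after Grimme). The end lies 5.6 kcal/mol above the start in electronic energy. In free energy at 298 K the end lies at 6.2 kcal/mol against the start. From the final form, the top lies at 11.0 kcal/mol in electronic energy for the reverse step.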